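`CO[B:8](OC)[CH2:6]/[CH:7]=[CH:5]/Cl.FC[CH:3]=[O:1]`

Let us begin with the ring in which the bonds change: at the saddle point the reacting atoms O1, C3, C5, C7, C6 and B8 form a ring of six atoms, and its shape is a boat.

Now the two molecules that supply those atoms. In `CO[B:8]([CH2:6]/[CH:7]=[CH:5]/Cl)OC`, boron B8 carries two methoxy groups and is bonded to the methylene carbon C6; C6 is attached to C7, C7 and C5 share a double bond, and C5 bears chlorine. In `[O:1]=[CH:3]CF`, the carbon C3 is double-bonded to O1 and carries a fluoromethyl group. Reading the drawing, we see that C5-C3 forms, B8-O1 forms and C6-B8 breaks. Around the ring, C7-C6 rises to a double bond, while C5-C7 and O1-C3 each drop to a single bond. In `[CH2:6]=[CH:7][C@H:5](Cl)[C@H:3](CF)[O:1][B:8](OC)OC`, boron is bonded to O1, and C5 bears chlorine and a vinyl group. As drawn, from left to right, this step is an allylboration of an aldehyde.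

We optimise the saddle point and the minima on both sides at B3LYP-D3(BJ)/def2-SVP; each other level is a single point on those geometries. What does a change of level do to the barrier of this one saddle point? And how high is that barrier at each level? Our convention comes first: the level is B3LYP-D3(BJ)/def2-SVP in the gas phase and the energies are given in electronic energy, unless something else is named; a barrier is counted from the separated molecules.

We begin with the dispersion term. Here the calculation finds that at B3LYP-D3(BJ)/def2-SVP, in electronic energy, the D3(BJ) dispersion term lowers the barrier, counted from the separated molecules, by 8.8 kcal/mol. Then we turn to another basis set. As computed, in electronic energy in the gas phase, the change from B3LYP-D3(BJ)/def2-SVP to B3LYP-D3(BJ)/6-31G(d)//B3LYP-D3(BJ)/def2-SVP raises the barrier, counted from the separated molecules, by 2.3 kcal/mol. Now functional and basis set both change. In the single point, in electronic energy in the gas phase, the change from B3LYP-D3(BJ)/def2-SVP to M06-2X/def2-TZVP//B3LYP-D3(BJ)/def2-SVP raises the barrier, counted from the separated molecules, by 5.1 kcal/mol.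

How high, then, is the barrier itself at each of the four levels? In the calculation, with the saddle point and the minima on both sides kept as optimised at B3LYP-D3(BJ)/def2-SVP, the barrier in electronic energy above the separated molecules in the gas phase comes to 5.3 kcal/mol at B3LYP-D3(BJ)/def2-SVP, 14.1 kcal/mol at B3LYP/def2-SVP, 7.6 kcal/mol at B3LYP-D3(BJ)/6-31G(d) and 10.4 kcal/mol at M06-2X/def2-TZVP.

What about the two ends of the step, the separated reactants and the separated product? The step carries a reaction energy of -49.4 kcal/mol in electronic energy between the separate, relaxed molecules of the two sides at B3LYP-D3(BJ)/def2-SVP in the gas phase. Next comes a reaction energy of -43.5 kcal/mol in electronic energy between the separate, relaxed molecules of the two sides at B3LYP/def2-SVP//B3LYP-D3(BJ)/def2-SVP in the gas phase. Then we have a reaction energy of -47.5 kcal/mol in electronic energy between the separate, relaxed molecules of the two sides at B3LYP-D3(BJ)/6-31G(d)//B3LYP-D3(BJ)/def2-SVP in the gas phase. The series closes with a reaction energy of -48.4 kcal/mol in electronic energy between the separate, relaxed molecules of the two sides at M06-2X/def2-TZVP//B3LYP-D3(BJ)/def2-SVP in the gas phase.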